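What happens to the atoms in `CO/[CH:5]=[CH:3]\[CH:1]=[CH:8]/[CH:2]=[CH2:6]>>CO[C@H:5]1[CH2:6][CH:2]=[CH:8][CH:1]=[CH:3]1`, and how much does its barrier depend on the kind of calculation?

Start with the groups as drawn: a methoxy group sits on C5, at one end of the open chain, and C6, at the other end, is a methylene carbon that carries two hydrogens and no other group. The step drawn here, read from left to right, is a 6 pi electrocyclic ring closure.

Now take the reactant, `[CH2:6]=[CH:2]/[CH:8]=[CH:1]\[CH:3]=[CH:5]/OC`, piece by piece. It is an open chain of six carbons, running C5, C3, C1, C8, C2, C6. The double bonds are C3-C5, C8-C1 and C6-C2, and the single bonds C1-C3 and C2-C8 link them. Each of C5, C3, C1, C8 and C2 carries one hydrogen. The double bond C8-C1 is drawn cis, with C3 and C2 on the same side. The double bond C3-C5 is drawn cis as well, with the methoxy oxygen and C1 on the same side.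

Two chain ends meet in this step: the new bond C6-C5 forms. Along the chain, C3-C5 drops to a single bond, C8-C1 drops to a single bond and C6-C2 drops to a single bond. In the same step, C1-C3 rises to a double bond and C2-C8 rises to a double bond. No bond breaks, and no atom leaves.

The product, `CO[C@@H:5]1[CH:3]=[CH:1][CH:8]=[CH:2][CH2:6]1`, has a new six-membered ring of carbons. In it, C5 bears the methoxy group and one hydrogen and is a stereocentre, drawn with one configuration, and C6 is a ring methylene.

Barriers from the reactant at its lowest located minimum, in electronic energy, in the gas phase, on geometries optimised at B3LYP-D3(BJ)/def2-SVP. The barrier of this step: 36.2 kcal/mol at B3LYP/def2-SVP; 31.7 kcal/mol at B3LYP-D3(BJ)/def2-SVP; the move, -4.5 kcal/mol. Over 171 steps of the class, computed alike, that change has a median of -1.5 kcal/mol; its middle eight tenths run from -3.3 kcal/mol to -1.0 kcal/mol: this step lies under the lower end of that span. A next step of this class computed alike: its barrier at B3LYP/def2-SVP plus the class's median, give or take 1.8 kcal/mol, is what to expect at B3LYP-D3(BJ)/def2-SVP: it held in eight of ten or more of these steps. For this step the sum is 34.7 kcal/mol and the barrier at B3LYP-D3(BJ)/def2-SVP 31.7 kcal/mol: 3.0 kcal/mol apart, outside the allowance.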